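`[CH2:9]=[N+:5]=[N-:4].CC(C)(C)/[CH:8]=[CH:1]/[N+](=O)[O-]`

Two new bonds have to be made in this step, C9-C8 and N4-C1, and as drawn no bond is broken. The partners are diazomethane, `[CH2:9]=[N+:5]=[N-:4]`, and the nitroalkene `CC(C)(C)/[CH:8]=[CH:1]/[N+](=O)[O-]`. In the first, the methylene carbon C9 is joined to the central nitrogen N5, which bears the formal positive charge, and N5 is joined to the terminal nitrogen N4, which bears the formal negative charge. In the second, C8 carries the tert-butyl group and C1 carries the nitro group, and the two carbons are joined by a double bond. C9 bonds to C8 and N4 bonds to C1. In the drawn structures C9-N5 drops to a single bond, and C8-C1 drops to a single bond as well. The outcome is `CC(C)(C)[C@@H:8]1[CH2:9][N:5]=[N:4][C@H:1]1[N+](=O)[O-]`, a ring of five members in which the tert-butyl group and the nitro group stand on neighbouring carbons. At the saddle point the reacting atoms C9, N5, N4, C1 and C8 form a ring of five atoms.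

The saddle point and the minima on both sides were optimised at B3LYP-D3(BJ)/def2-SVP in the gas phase; each of the other levels is a single point on those structures. What is open can be asked plainly. How high is the barrier at the geometry's own level? What does each other level make of the same saddle point? By how much does each of them differ from the geometry's own level, and in which direction?

A convention comes before any energy: unless something else is named, an energy here is an electronic energy at B3LYP-D3(BJ)/def2-SVP in the gas phase, and a barrier is counted from the separated molecules. For the barrier, keeping the structures of the saddle point and of the minima on both sides as B3LYP-D3(BJ)/def2-SVP gave them, the barrier in electronic energy above the separated molecules in the gas phase is 7.6 kcal/mol at B3LYP-D3(BJ)/def2-SVP, 6.0 kcal/mol at B3LYP-D3(BJ)/6-31G(d), 9.1 kcal/mol at M06-2X/6-311+G(d,p), 10.3 kcal/mol at ωB97X-D/def2-SVP and 12.8 kcal/mol at ωB97X-D/def2-TZVP.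

The energy of the whole step is the next quantity. The calculation finds a reaction energy of -30.0 kcal/mol in electronic energy between the separate, relaxed molecules of the two sides at B3LYP-D3(BJ)/def2-SVP in the gas phase. The same functional with the other basis set yields a reaction energy of -33.5 kcal/mol in electronic energy between the separate, relaxed molecules of the two sides at B3LYP-D3(BJ)/6-31G(d)//B3LYP-D3(BJ)/def2-SVP in the gas phase. Next stands a reaction energy of -35.3 kcal/mol in electronic energy between the separate, relaxed molecules of the two sides at M06-2X/6-311+G(d,p)//B3LYP-D3(BJ)/def2-SVP in the gas phase. The two remaining levels give a reaction energy of -37.3 kcal/mol in electronic energy between the separate, relaxed molecules of the two sides at ωB97X-D/def2-SVP//B3LYP-D3(BJ)/def2-SVP in the gas phase and a reaction energy of -33.0 kcal/mol in electronic energy between the separate, relaxed molecules of the two sides at ωB97X-D/def2-TZVP//B3LYP-D3(BJ)/def2-SVP in the gas phase.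

The shifts of the barrier are taken in the same order of levels. Set against B3LYP-D3(BJ)/def2-SVP, B3LYP-D3(BJ)/6-31G(d)//B3LYP-D3(BJ)/def2-SVP lowers the barrier, counted from the separated molecules, by 1.7 kcal/mol, both in electronic energy in the gas phase. Set against B3LYP-D3(BJ)/def2-SVP, M06-2X/6-311+G(d,p)//B3LYP-D3(BJ)/def2-SVP raises the barrier, counted from the separated molecules, by 1.4 kcal/mol, both in electronic energy in the gas phase. Set against B3LYP-D3(BJ)/def2-SVP, ωB97X-D/def2-SVP//B3LYP-D3(BJ)/def2-SVP raises the barrier, counted from the separated molecules, by 2.6 kcal/mol, both in electronic energy in the gas phase. Set against B3LYP-D3(BJ)/def2-SVP, ωB97X-D/def2-TZVP//B3LYP-D3(BJ)/def2-SVP raises the barrier, counted from the separated molecules, by 5.2 kcal/mol, both in electronic energy in the gas phase.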